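`[H]/[N:5]=[C:6](\N)N[NH:8][CH:9]=O`

Student: How high is the barrier of this rearrangement, and what does each level of theory make of it?

Tutor: Begin with the ring of atoms in which the bonds change: N5, C6, N8 and C9 form a ring of four atoms at the saddle point. Now read the step off its structures, `[H]/[N:5]=[C:6](\N)N[NH:8][CH:9]=O>>N[C:6]1([NH:5][CH:9]=O)N[NH:8]1`. In the reactant `[H]/[N:5]=[C:6](\N)N[NH:8][CH:9]=O` the formyl carbon C9 is bonded to N8, and N5 is the imine nitrogen, joined to C6 by a double bond. In the product `N[C:6]1([NH:5][CH:9]=O)N[NH:8]1` the formyl group stands on N5. Two bonds form, N8-C6 and C9-N5. One bond, N8-C9, breaks. The bond C6-N5 drops to a single bond. C6 was already joined to the nitrogen next to N8, so the product as drawn holds a small ring of one carbon and two nitrogens, and that carbon also carries the amino group and the formylated N5.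

That is all the drawing tells. What remains open is a matter of energy. How high does the molecule have to go to reach that saddle point? And what do the other levels give when they are applied to the same optimised structures?

Before any value, the convention: what follows is electronic energy at B3LYP-D3(BJ)/def2-SVP in the gas phase wherever nothing else is named, with each barrier counted from the minimum at the reactant end of the path.

The saddle point and the minima on its two sides were optimised once, and every other level is a single point on those structures. For the height, with the saddle point and the minima on both sides kept as optimised at B3LYP-D3(BJ)/def2-SVP, the barrier in electronic energy above the minimum at the reactant end of the path in the gas phase comes to 64.6 kcal/mol at B3LYP-D3(BJ)/def2-SVP, 64.9 kcal/mol at B3LYP/def2-SVP and 63.6 kcal/mol at ωB97M-V/def2-TZVP.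

Next, the energy of the product end at the level of the optimisation. There the calculation finds a reaction energy of 22.7 kcal/mol in electronic energy between the minima at the two ends of the path at B3LYP-D3(BJ)/def2-SVP in the gas phase. The single points with the other name in the list yield a reaction energy of 19.4 kcal/mol in electronic energy between the minima at the two ends of the path at ωB97M-V/def2-TZVP//B3LYP-D3(BJ)/def2-SVP in the gas phase.

Last comes the shift of the barrier against the geometry's own level: set against B3LYP-D3(BJ)/def2-SVP, B3LYP/def2-SVP//B3LYP-D3(BJ)/def2-SVP moves the barrier, counted from the minimum at the reactant end of the path, by 0.4 kcal/mol, which counts as about the same, both in electronic energy in the gas phase.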